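What happens when `C/[N+:6]([CH2-:8])=[CH:1]\C#N` meets `C/[CH:3]=[N:9]/C`: which bonds form, and how high is the barrier on each way?

Let us start from what is common. Every path begins with these same two molecules, and every path makes two new bonds between them. Now read the labels. In the dipole, N6 is the middle atom, C1 carries the cyano group and C8 is the methylene end. In the partner imine, C3 carries a methyl group and N9 is the nitrogen. What differs is which end meets which, and by which name the approach goes.

One way joins C1 to N9 and C8 to C3: `C/[N+:6]([CH2-:8])=[CH:1]\C#N.C/[CH:3]=[N:9]/C>>C[N:6]1[CH2:8][C@@H:3](C)[N:9](C)[C@@H:1]1C#N`. This gives `C[C@@H:3]1[CH2:8][N:6](C)[C@@H:1](C#N)[N:9]1C` on path 4, the exo path, and `C[C@H:3]1[CH2:8][N:6](C)[C@@H:1](C#N)[N:9]1C` on path 3, the endo path. The other way joins C1 to C3 and C8 to N9: `C/[N+:6]([CH2-:8])=[CH:1]\C#N.C/[CH:3]=[N:9]/C>>C[N:6]1[CH2:8][N:9](C)[C@H:3](C)[C@H:1]1C#N`. This gives `C[C@@H:3]1[C@@H:1](C#N)[N:6](C)[CH2:8][N:9]1C` on path 2, the exo path, and `C[C@@H:3]1[C@H:1](C#N)[N:6](C)[CH2:8][N:9]1C` on path 1, the endo path. Each product is a five-membered ring. In each path, N9-C3 drops to a single bond, and so does C1-N6.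

Four questions are open. What do the transition states look like? How high is each barrier? What does the choice of which end meets which show in those barriers? And what does exo against endo show?

A word on the yardstick: by bond order is meant the Wiberg bond order in the IAO basis, at B3LYP-D3(BJ)/def2-SVP.

Begin with path 4. The calculation places C1-N9 at 2.31 Å and C8-C3 at 2.17 Å at the transition state of path 4, with a synchronicity of 0.83 at the transition state of path 4. The two forming bonds have made 34% of their change in bond order on average at the transition state of path 4.

Path 3 makes the same two bonds. Its optimised structure has C1-N9 at 2.39 Å and C8-C3 at 2.12 Å at the transition state of path 3, with a synchronicity of 0.76 at the transition state of path 3. The two forming bonds have made 35% of their change in bond order on average at the transition state of path 3.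

Path 2 pairs the ends the other way. Here the structure shows C1-C3 at 2.43 Å and C8-N9 at 2.12 Å at the transition state of path 2, with a synchronicity of 0.88 at the transition state of path 2. The two forming bonds have made 30% of their change in bond order on average at the transition state of path 2.

Path 1 makes those same bonds and comes to C1-C3 at 2.26 Å and C8-N9 at 2.19 Å at the transition state of path 1, with a synchronicity of 0.97 at the transition state of path 1. The two forming bonds have made 35% of their change in bond order on average at the transition state of path 1.

Now the barriers. Unless something else is named, an energy here is an electronic energy at ωB97M-V/def2-TZVP on geometries from B3LYP-D3(BJ)/def2-SVP in the gas phase and a barrier is counted from the separated molecules. Set side by side, in rising order of the barrier in electronic energy above the separated molecules at ωB97M-V/def2-TZVP//B3LYP-D3(BJ)/def2-SVP in the gas phase: path 2, 3.6 kcal/mol; path 1, 4.9 kcal/mol; path 4, 8.2 kcal/mol, and path 3, 8.6 kcal/mol, about the same.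

For the two paths that join C1 to C3, the computed verdict is short. Path 2 is favoured over path 1, of the paths computed. In numbers, the barrier in electronic energy above the separated molecules at ωB97M-V/def2-TZVP//B3LYP-D3(BJ)/def2-SVP in the gas phase of path 2 lies 1.3 kcal/mol below that of path 1.

Now look across the fork, to the paths that join C1 to N9. The barrier in electronic energy above the separated molecules at ωB97M-V/def2-TZVP//B3LYP-D3(BJ)/def2-SVP in the gas phase of path 4 lies 4.6 kcal/mol above that of path 2. For the endo path on those same bonds, the barrier in electronic energy above the separated molecules at ωB97M-V/def2-TZVP//B3LYP-D3(BJ)/def2-SVP in the gas phase of path 3 lies 5.0 kcal/mol above that of path 2.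

What sets the transition states apart? Take their place along the path: the transition state is early in all four paths. How do the two new bonds of path 1 stand against each other? C1-C3 and C8-N9 are about equally far along at the transition state of path 1.

And the energy of the whole reaction? Here the calculation has this order: in rising order of the reaction energy in electronic energy between the separate, relaxed molecules of the two sides at ωB97M-V/def2-TZVP//B3LYP-D3(BJ)/def2-SVP in the gas phase: path 4, -52.7 kcal/mol; path 1, -51.1 kcal/mol, and path 3, -50.9 kcal/mol, and path 2, -50.6 kcal/mol, about the same.

The pair of path 2 and path 1 can also be read at the level used for the geometries. Path 2 has a 0.9 kcal/mol barrier in electronic energy above the separated molecules at B3LYP-D3(BJ)/def2-SVP in the gas phase on path 2. Path 1 has a 2.5 kcal/mol barrier in electronic energy above the separated molecules at B3LYP-D3(BJ)/def2-SVP in the gas phase on path 1.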